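Look at the bonds in `C[C@@:2](c1c(F)c(F)c(F)c(F)c1F)([CH2:8][CH:5]=[CH2:6])[CH:9]=[CH2:4]>>C/[C:2](c1c(F)c(F)c(F)c(F)c1F)=[CH:9]\[CH2:4][CH2:6][CH:5]=[CH2:8]`: C6-C4 has to form and C8-C2 has to break. What else has to change? C5-C8 rises to a double bond and C2-C9 rises to a double bond, while C6-C5 drops to a single bond and C9-C4 drops to a single bond. Read the left side with me. C2 carries a methyl group, a benzene ring with five fluorine atoms, the allyl arm through C8 and the vinyl arm through C9. On the right, C2 is doubly bonded to C9, and the chain runs on through C4 and C6 to C5 and a methylene end at C8.

As drawn, from left to right, this step is a Cope rearrangement.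

Where does the geometry come from? The saddle point and the minima on both sides were optimised at B3LYP-D3(BJ)/def2-SVP, and every other level you meet here is a single point on those geometries. At the saddle point the reacting atoms form a ring of six atoms, in a boat. So you have three questions to keep in mind. How high is the barrier at the geometry's own level? What do the other levels give? And how far does each one stand from the geometry's own level?

The setting, unless another is named: electronic energy, B3LYP-D3(BJ)/def2-SVP, the gas phase, with a barrier measured from the reactant at its lowest located minimum. For this step, the calculation gives a barrier of 33.4 kcal/mol above the reactant at its lowest located minimum, in electronic energy at B3LYP-D3(BJ)/def2-SVP in the gas phase. Swap the basis set, and you have a barrier of 33.2 kcal/mol above the reactant at its lowest located minimum, in electronic energy at B3LYP-D3(BJ)/6-31G(d)//B3LYP-D3(BJ)/def2-SVP in the gas phase. Now turn to the next pair of levels, one for each of those two basis sets. One of them yields a barrier of 35.0 kcal/mol above the reactant at its lowest located minimum, in electronic energy at B3LYP/def2-SVP//B3LYP-D3(BJ)/def2-SVP in the gas phase. Its partner with the other basis set yields a barrier of 34.8 kcal/mol above the reactant at its lowest located minimum, in electronic energy at B3LYP/6-31G(d)//B3LYP-D3(BJ)/def2-SVP in the gas phase. The last level on your list brings a barrier of 42.6 kcal/mol above the reactant at its lowest located minimum, in electronic energy at ωB97X-D/6-311+G(d,p)//B3LYP-D3(BJ)/def2-SVP in the gas phase.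

What about the product side? Go through the levels in the same order. You begin with a reaction energy that comes to -8.7 kcal/mol between the reactant and the product, each at its lowest located minimum, in electronic energy at B3LYP-D3(BJ)/def2-SVP in the gas phase. The next level brings a reaction energy that comes to -8.9 kcal/mol between the reactant and the product, each at its lowest located minimum, in electronic energy at B3LYP-D3(BJ)/6-31G(d)//B3LYP-D3(BJ)/def2-SVP in the gas phase. The second pair of levels brings a reaction energy that comes to -11.4 kcal/mol between the reactant and the product, each at its lowest located minimum, in electronic energy at B3LYP/def2-SVP//B3LYP-D3(BJ)/def2-SVP in the gas phase and a reaction energy that comes to -11.6 kcal/mol between the reactant and the product, each at its lowest located minimum, in electronic energy at B3LYP/6-31G(d)//B3LYP-D3(BJ)/def2-SVP in the gas phase. The list closes with a reaction energy that comes to -8.1 kcal/mol between the reactant and the product, each at its lowest located minimum, in electronic energy at ωB97X-D/6-311+G(d,p)//B3LYP-D3(BJ)/def2-SVP in the gas phase.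

Now set each barrier against the geometry's own level, and answer the last question level by level. Start with the basis set: from B3LYP-D3(BJ)/def2-SVP to B3LYP-D3(BJ)/6-31G(d)//B3LYP-D3(BJ)/def2-SVP the barrier, counted from the reactant at its lowest located minimum, moves by 0.2 kcal/mol: the two values count as about the same; both barriers are in electronic energy in the gas phase. Next, from B3LYP-D3(BJ)/def2-SVP to B3LYP/def2-SVP//B3LYP-D3(BJ)/def2-SVP the barrier, counted from the reactant at its lowest located minimum, rises by 1.6 kcal/mol; both barriers are in electronic energy in the gas phase. For the remaining level of that pair, from B3LYP-D3(BJ)/def2-SVP to B3LYP/6-31G(d)//B3LYP-D3(BJ)/def2-SVP the barrier, counted from the reactant at its lowest located minimum, rises by 1.4 kcal/mol; both barriers are in electronic energy in the gas phase. And for the last level on your list, from B3LYP-D3(BJ)/def2-SVP to ωB97X-D/6-311+G(d,p)//B3LYP-D3(BJ)/def2-SVP the barrier, counted from the reactant at its lowest located minimum, rises by 9.2 kcal/mol; both barriers are in electronic energy in the gas phase.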